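Notes to self on a methyl shift, read off the drawing before anything else. The reactant is `CC[C-]=[NH2+]`, with labels `[CH2:5]([C-:7]=[NH2+:1])[CH3:3]`. C7 is the odd atom: it is drawn with a negative formal charge, it has two neighbours only, and it is double-bonded to N1, which bears two hydrogens and the positive formal charge. On the other side of C7 sits the methylene carbon C5, and C5 bears the methyl carbon C3. The product is `[CH2:5]=[C:7]([NH2:1])[CH3:3]`. There C7 has three neighbours: the amino nitrogen N1, the methyl carbon C3 and the terminal methylene carbon C5, and no formal charges are left.

Setting the two drawings side by side gives the bookkeeping. C3-C5 breaks. C3-C7 forms. C7-C5 rises to a double bond, and C7-N1 drops to a single bond. No hydrogen changes its place. The three reacting carbons C3, C5 and C7 make a ring of three atoms at the saddle point, with the methyl carbon bridging the other two.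

What would one expect with only the drawings in hand? The forecaster reasoned that the charge-separated drawing stands for a singlet carbene at C7 with the lone pair of N1 donating into its empty orbital. It reasoned that the methyl group would have to bring its bonding pair into an orbital that nitrogen has largely filled, so the usual pull behind such a shift should be weakened. The forecaster thought that methyl is a poor migrating group compared with hydrogen. Both effects should push the barrier up, in the forecaster's view, even with a product expected to lie below the reactant. For the geometry, the forecaster pictured a bridged triangle in which the breaking bond would be clearly stretched. It reasoned that the amino-stabilised C7 would engage the incoming methyl only late, so the forming bond should still be the longer of the two. The breaking bond was therefore expected to be the further along in bond order.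

Now the saddle point itself, lengths to begin with: C3-C5 at the transition state, 1.99 Å, is longer than C3-C7, 1.88 Å. On the breaking bond: the blind forecast of 1.92 Å for C3-C5 at the transition state came out 0.07 Å too short, which counts as a hit. On the forming bond: the forecast of 2.05 Å for C3-C7 came out 0.17 Å too long.

How far has each bond come? A word on definitions: the charges are IAO charges and the bond orders are of Wiberg's kind, in the IAO basis, at B3LYP-D3(BJ)/def2-SVP on the data set's geometries. The methyl carbon is shared between its two partners, with a bond order of 0.48 for C3-C5 at the transition state and a bond order of 0.53 for C3-C7. As shares of the whole change: C3-C5 has made 53% of its change in bond order, and C3-C7 has made 51% of its change in bond order. On the two changing bonds: the blind forecast that C3-C5 would be further along than C3-C7 at the transition state does not hold: C3-C5 and C3-C7 are about equally far along at the transition state. On where the saddle point stands between the two sides: the transition state is central. The two bonds that only change their order sit between single and double as well; the calculation gives a bond order of 1.47 for C7-C5 at the transition state and a bond order of 1.29 for C7-N1. Where does the charge sit in the triangle? The calculation gives a charge of -0.34 e on C3, next to a charge of -0.22 e on C5 and a charge of -0.13 e on C7.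

Only now the energies, and the convention for them: unless something else is named, an energy here is an electronic energy at B3LYP-D3/TZVP in the gas phase, and a barrier is counted from the reactant as the data set optimised it on its own. The RGD1 data set gives the energies, at B3LYP-D3/TZVP; ours, on the set's geometries, are the bond orders and charges, at B3LYP-D3(BJ)/def2-SVP; the set assigned the saddle point to this reaction with a trained classifier, and it reports no path followed from it at a DFT level. The data set lists this step in the opposite direction: the side told here as the reactant is the one that it lists as the product, and the barrier told here is counted from the data set's own energies of the saddle point and of that side.

How high is the climb? The calculation gives a 44.1 kcal/mol barrier in electronic energy at B3LYP-D3/TZVP in the gas phase (above the reactant as the data set optimised it on its own). On the barrier: the blind forecast of 42.0 kcal/mol for the barrier in electronic energy at B3LYP-D3/TZVP in the gas phase (above the reactant as the data set optimised it on its own) came out 2.1 kcal/mol too low. How do the two sides compare? The calculation gives a reaction energy of -36.3 kcal/mol in electronic energy at B3LYP-D3/TZVP in the gas phase (between the molecules of the two sides, each as the data set optimised it on its own). For the way back, from the enamine to the charge-separated species, the calculation gives an 80.4 kcal/mol reverse barrier in electronic energy at B3LYP-D3/TZVP in the gas phase (above the product as the data set optimised it on its own).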